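`[Pd+:2]([c:5]1cnc(nc1)-n1c(C)c(c(n1)OCC)Cc1ccccc1)(<-[P:6](C(C)(C)C)(C(C)(C)C)C(C)(C)C)<-[OH:3][B-:4]([c:1]1sccc1)(O)O`

Two bonds to track in this step, one forming on Pd2 and one breaking on B4: `[Pd+:2]([c:5]1cnc(nc1)-n1c(C)c(c(n1)OCC)Cc1ccccc1)(<-[P:6](C(C)(C)C)(C(C)(C)C)C(C)(C)C)<-[OH:3][B-:4]([c:1]1sccc1)(O)O>>[Pd:2]([c:1]1sccc1)(<-[P:6](C(C)(C)C)(C(C)(C)C)C(C)(C)C)(<-[OH:3][B:4](O)O)[c:5]1cnc(nc1)-n1c(C)c(Cc2ccccc2)c(n1)OCC`. What happens here is the transmetalation of an aryl boronate to palladium. Reading the drawing first: Pd2 holds C5, a ring carbon of a pyrimidine, and that pyrimidine carries a pyrazole through nitrogen on its far side, with methyl, benzyl and ethoxy groups on the pyrazole carbons. Pd2 carries tri-tert-butylphosphine through P6. The remaining partner on the metal is O3, a hydroxy oxygen that gives its electrons to Pd2 while staying bonded to B4. B4 itself carries O3, two further hydroxy groups and a thiophene ring through C1, the carbon beside sulfur. That thiophene ring is the traveller; the pyrimidine, the phosphine and O3 all stay on the metal. The drawing puts a positive charge on Pd2 and a negative charge on B4 at the start, and neither charge appears at the end, where B4 holds three oxygens and Pd2 holds both ring carbons. OrbMol v2 (a neural network potential) gave energies and geometries.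

Some questions before the numbers. How far along is the transfer at the top? Does O3 keep its hold on the metal? What happens to the shape at boron? Does the phosphine respond? What does the whole step cost?

Now the three points. At the start C1 is bound to B4 and already reaches the fourth site on Pd2. Pd2-C1 goes from 2.31 Å at the outset to 2.12 Å at the top and to 2.02 Å at the finish. C1-B4 passes from 1.67 Å at the outset to 1.97 Å at the top. The bond Pd2-C1 is completed, and C1-B4 is lost. Around Pd2, C1 faces P6 and O3 faces C5 at the top. The angle C5-Pd2-O3 is 166° at the outset, 164° at the top and 164° at the finish. Turning to the oxygen bridge, Pd2-O3 passes from 2.15 Å at the outset to 2.20 Å at the top. B4-O3 runs from 1.54 Å at the outset to 1.47 Å at the top and to 1.40 Å at the finish. At the top the sum of the three oxygen-boron-oxygen angles at B4 comes to 342°; it is 331° at the outset and 360° at the finish. Pd2-P6 moves from 2.33 Å through 2.39 Å at the top to 2.47 Å.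

Then the energies.

Energies are gas-phase electronic energy, measured from the starting minimum, if nothing else is said. The path crosses a 6.6 kcal/mol barrier in electronic energy. The path was traced from one initial conformer. Adding thermal terms leaves 5.1 kcal/mol as the free energy of activation at 298 K (low modes after Grimme). The potential approximates ωB97M-V/def2-TZVPD. The second minimum sits 4.3 kcal/mol below the first in electronic energy. In free energy at 298 K the end lies at -7.0 kcal/mol against the start. The end minimum sits behind a barrier of 10.9 kcal/mol in electronic energy for the way back. The other steps of the cycle were not computed.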